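The forecaster thought first of a carbon group shifting onto a neighbouring carbene carbon. Let us draw what it saw. The reactant is `[H]/[O+:3]=[C-:7]/[CH:2](O)[C:9](=C)N` and the product is `C=[C:9](N)/[C:7]([OH:3])=[CH:2]\O`. C7 is bonded to O3 and to C2. C2 carries a hydroxyl group and C9, and C9 carries the methylene end and the amino group. On the way to the product C7-C9 forms and C9-C2 breaks, while the methylene end and the amino group stay on C9 in both drawings. The three carbons C2, C7 and C9 are the reacting atoms.

Now the reasoning from the structures alone. The forecaster pictured C9 bridging C2 and C7 on its way across. It reasoned that the amino-substituted vinyl group could feed electrons into the empty orbital on C7 as it approaches, and it thought that this should ease the migration. The forecaster argued that the hydroxyl group on C2 would help push electrons toward C7 as the old bond loosens. Against this, the forecaster judged that the hydroxyl group on C7 would already steady the carbene, and it reasoned that this should make the climb harder. Weighing the two sides, the forecaster expected a barrier of middling height. For the position of the transition state, the forecaster thought that the conjugated product should lie below the carbene in energy, which would pull the saddle point toward the reactant side. It reasoned also that the migrating group would have to bridge to a good extent, so its guess was a central transition state. For the bridged geometry it expected the breaking bond to be stretched and the forming bond to be the longer of the two.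

We turn to the computed geometry, and we start with the bond that opens. The optimised reactant has C9-C2 at 1.53 Å at the reactant end of the path. At the saddle point, where the reacting atoms form a ring of three, we find C9-C2 at 1.80 Å at the transition state. On that length, the forecast of 1.85 Å for C9-C2 came out 0.05 Å too long, which counts as a hit. The closing bond comes next on the board, with C7-C9 at 1.79 Å, on its way to C7-C9 at 1.48 Å at the product end of the path. The blind forecast of 2.05 Å for C7-C9 at the transition state came out 0.26 Å too long.

How far have the two bonds come in terms of bonding? A word on definitions before we answer: charges are IAO charges and bond orders are Wiberg bond orders in the IAO basis, at B3LYP-D3(BJ)/def2-SVP. The saddle point shows a C7-C9 bond order of 0.55 at the transition state and a C9-C2 bond order of 0.52. Counted as progress, C7-C9 has covered 50% of the way to its product bond order, and C9-C2 has covered 45% of the way to its product bond order. Averaging over them, the two forming and breaking bonds have made 48% of their change in bond order on average. As to where the saddle point lies along the path, the blind forecast that the transition state would be central holds: the transition state is central.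

That leaves the energies, and we fix our convention for them: energies are given in electronic energy at M06-2X/def2-TZVP//B3LYP-D3(BJ)/def2-SVP in the gas phase, unless something else is named, and a barrier is counted from the minimum at the reactant end of the path. Across the step the calculation gives a -45.4 kcal/mol reaction energy in electronic energy between the minima at the two ends of the path at M06-2X/def2-TZVP//B3LYP-D3(BJ)/def2-SVP in the gas phase. For the climb itself we write a barrier in electronic energy above the minimum at the reactant end of the path at M06-2X/def2-TZVP//B3LYP-D3(BJ)/def2-SVP in the gas phase that comes to 23.0 kcal/mol. Set against this number, the blind forecast of 18.0 kcal/mol for the barrier in electronic energy above the minimum at the reactant end of the path at M06-2X/def2-TZVP//B3LYP-D3(BJ)/def2-SVP in the gas phase came out 5.0 kcal/mol too low.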